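`COc1ccc([C:7](=[O:2])[CH:4]=[C:1]=[O:9])cc1.FC(F)(F)[CH:10]=[O:3]>>COc1ccc([C:7]2=[CH:4][C:1](=[O:9])[O:3][C@@H:10](C(F)(F)F)[O:2]2)cc1`

`COc1ccc([C:7](=[O:2])[CH:4]=[C:1]=[O:9])cc1.C[CH:10]=[O:3]>>COc1ccc([C:7]2=[CH:4][C:1](=[O:9])[O:3][C@H:10](C)[O:2]2)cc1`

The pair shown is made of two reactions of a single class: from left to right as drawn, a [4+2] cycloaddition of an alpha-oxoketene with a carbonyl compound to a 1,3-dioxin-4-one each time.

The single change between the two reactions is the group on C10: a trifluoromethyl group in the trifluoromethyl member, a methyl group in the methyl member. The left-hand side of each member holds two molecules. One is the same in both, `COc1ccc([C:7](=[O:2])[CH:4]=[C:1]=[O:9])cc1`, the alpha-oxoketene: a methoxyphenyl ring stands on the ketone carbon C7, which carries the oxygen O2 and is bonded to C4, and C4 is bonded to the ketene carbon C1 with its oxygen O9. The other is the carbonyl compound, `[O:3]=[CH:10]C(F)(F)F` in the trifluoromethyl member and `C[CH:10]=[O:3]` in the methyl member, with its carbonyl carbon C10 and oxygen O3. The right-hand side holds one molecule, `COc1ccc([C:7]2=[CH:4][C:1](=[O:9])[O:3][C@@H:10](C(F)(F)F)[O:2]2)cc1` in the trifluoromethyl member and `COc1ccc([C:7]2=[CH:4][C:1](=[O:9])[O:3][C@H:10](C)[O:2]2)cc1` in the methyl member, whose six-membered ring runs O2, C7, C4, C1, O3, C10. That ring contains two bonds absent from the left-hand side: O2-C10 forms and C1-O3 forms. No link between two atoms is gone altogether: the double bonds O2-C7, C4-C1 and C10-O3 each drop to a single bond, and C7-C4 rises to a double bond. On the left-hand side the changed group is attached to the carbonyl carbon C10; on the right-hand side it is attached to that atom as the ring carbon between O2 and O3. On each side it sits on an atom whose bonds change.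

Neither the kind of energy nor the level changes: each number is an electronic reaction energy at B3LYP-D3(BJ)/def2-SVP; either member's reaction energy is a difference between the separate, relaxed molecules of the two sides: right-hand side less left-hand side; a difference of 1.0 kcal/mol or less is too close to call; above that, the lower reaction energy is the more negative or less positive one; structures are not part of the comparison: reactants and products are the gas-phase ones in both media. In the gas phase the reaction energy of the trifluoromethyl member is -37.0 kcal/mol and that of the methyl member -34.5 kcal/mol; the two differ by 2.5 kcal/mol, with the trifluoromethyl member the lower. Taken in a conductor-like polarizable continuum model of toluene, the reaction energy is -36.2 kcal/mol in the trifluoromethyl member's case and -33.6 kcal/mol in the methyl member's: a difference of 2.6 kcal/mol, and the trifluoromethyl member lies lower. On paper, the methyl member's reaction forwards and the trifluoromethyl member's backwards add up to an exchange, whose energy is the methyl member's reaction energy less the trifluoromethyl member's. Between the gas phase and the conductor-like model of toluene the shifts in reaction energy are +0.8 kcal/mol for the trifluoromethyl member, +0.9 kcal/mol for the methyl member; with its sign, the difference is +2.5 kcal/mol before and +2.6 kcal/mol after the change, 0.1 kcal/mol apart. Within the class (824 counted pairs from 468 reactions), signs aside, the median is 0.9 kcal/mol for a reaction energy's shift and 0.3 kcal/mol for a difference's change, and 0.6 kcal/mol bounds the change in eight pairs out of ten; a lower member is named in the gas phase in 551 pairs; in the conductor-like model of toluene that member stays lower in 524, gives way in none, and the call is too close in 27; this pair is part of that count. Given a further pair from this class, estimate the difference in the conductor-like model of toluene by the one in the gas phase; eight times out of ten the two lie within 0.6 kcal/mol; the lower member stays the lower in 524 of 551 pairs that can be ranked; single reaction energies are shifted at least twice as much, 0.9 kcal/mol against 0.3 kcal/mol in the median; the 0.6 kcal/mol reflects how the differences scatter, not how accurate the continuum model is. The rule, applied to this pair, misses by 0.1 kcal/mol, within the 0.6 kcal/mol allowed; and the trifluoromethyl member keeps the lower reaction energy from the gas phase to the conductor-like model of toluene.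

How often such an estimate holds was counted on some computed cases of the class; for further cases it may hold less often.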